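`CC(C)[C:6]1=[CH:1][C:9](=O)[C@@H:2]1[Si](C)(C)C>>CC(C)/[C:6]([CH:1]=[C:9]=O)=[CH:2]/[Si](C)(C)C`

`COC[C:6]1=[CH:1][C:9](=O)[C@H:2]1[Si](C)(C)C>>COC/[C:6]([CH:1]=[C:9]=O)=[CH:2]/[Si](C)(C)C`

As drawn, from left to right, either reaction is an electrocyclic ring opening of a cyclobutenone to a vinylketene.

What stays the same in the isopropyl member and the methoxymethyl member is the four-membered ring and everything that happens to it. The ring runs from C6 through C1, C9 and C2 back to C6. C6 and C1 are joined by the ring double bond, C9 carries the carbonyl oxygen, and C2 carries one hydrogen and a trimethylsilyl group. In both reactions C9-C2 breaks, and no new bond forms between atoms that were apart, so the ring opens to a chain. C9-C1 rises to a double bond, C6-C2 rises to a double bond, and C1-C6 drops to a single bond. The one group that is changed is the substituent on C6: an isopropyl group in the isopropyl member, a methoxymethyl group in the methoxymethyl member. C6 is neither end of the breaking bond; it is bonded directly to C2, which is one end of it. Each product is a vinylketene: C9 stands doubly bonded to C1 and to its oxygen, C1 is joined to C6, and C6 carries the changed group and is doubly bonded to C2, which keeps the trimethylsilyl group.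

The kind of energy and the medium stay the same throughout: electronic energy, in the gas phase; two barriers that lie 1.0 kcal/mol or less apart count as too close to call; the geometries come from B3LYP-D3(BJ)/def2-SVP for both levels; the zero of both barriers is the reactant at its lowest located minimum.

At B3LYP-D3(BJ)/def2-SVP one finds a barrier of 22.4 kcal/mol for the isopropyl member and of 21.7 kcal/mol for the methoxymethyl member: the two lie 0.7 kcal/mol apart, too close to call.

The isopropyl member's barrier stands at 25.0 kcal/mol and the methoxymethyl member's at 23.2 kcal/mol at ωB97M-V/def2-TZVP; the methoxymethyl member's is the lower by 1.8 kcal/mol.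

The isopropyl member's barrier moves by +2.6 kcal/mol from B3LYP-D3(BJ)/def2-SVP to ωB97M-V/def2-TZVP, the methoxymethyl member's by +1.5 kcal/mol: the gap (the methoxymethyl member's barrier less the isopropyl member's) goes from -0.7 kcal/mol to -1.8 kcal/mol and so moves by 1.1 kcal/mol.

Among 350 counted pairs that 307 reactions of the class form, a barrier's move has a median size of 3.1 kcal/mol, a gap's move one of 0.5 kcal/mol, and eight of ten gaps move by no more than 0.9 kcal/mol; taken over the 237 pairs whose gap is called at B3LYP-D3(BJ)/def2-SVP: the same order at ωB97M-V/def2-TZVP in 192, the other order in none, too close to call in 45; the class's count takes in this pair too.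

As for a further pair of this class, take the gap at B3LYP-D3(BJ)/def2-SVP as the estimate of the gap at ωB97M-V/def2-TZVP, usually to within 0.9 kcal/mol; the barriers themselves move at least twice as far: 3.1 kcal/mol in the median against 0.5 kcal/mol; these numbers are on the change of level alone, not on how true either level is.

Worked on this pair: a move of 1.1 kcal/mol, beyond the allowance of 0.9 kcal/mol; and an order that cannot be called at B3LYP-D3(BJ)/def2-SVP is called at ωB97M-V/def2-TZVP: the lower barrier is the methoxymethyl member's.

How often such an estimate holds was counted on some computed cases of the class; for further cases it may hold less often.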